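Question: for the step `C[CH2:9][C@H:6](C)[C@@:1](C)(O)[O:7]O>>C[CH2:9][C@@:1](C)(O)[C@H:6](C)[O:7]O`, how high is the barrier, and what does the transition state look like?

The forecaster could see the two drawn structures, the four bonds that change, and the method and medium to be used. It could see no energy, no length and no bond order. The structures themselves say this. In the reactant `C[CH2:9][C@H:6](C)[C@@:1](C)(O)[O:7]O`, C1 carries a methyl group, a hydroxyl group and the hydroperoxy group through O7, and its neighbour C6 carries a methyl group and the ethyl group through C9. In the product `C[CH2:9][C@@:1](C)(O)[C@H:6](C)[O:7]O` the two groups have changed places. C1-C9 forms and C6-O7 forms, while C6-C9 breaks and C1-O7 breaks. The reacting atoms C1, C6, C9 and O7 make a ring of four atoms at the transition state.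

From this the forecaster pictured a double migration in which both groups would bridge the two carbons at once. It reasoned that an alkyl group should be a poor bridging group. The forecaster thought that the hydroxyl oxygen on C1 would steady any positive character left there by the departing oxygen, and that the lone pairs of the hydroperoxy oxygen would let it bridge with greater ease than carbon. The forecaster judged the loosening of a carbon-carbon bond and a carbon-oxygen bond in one four-centre arrangement to be the main cost, so it expected a barrier above that of ordinary polar rearrangements. With two groups travelling in opposite directions, the forecaster expected the breaking bond to the ethyl carbon and the forming bond to oxygen at C6 to stand about midway, so it guessed a central transition state. The forecaster expected a stretched carbon-carbon distance and a forming carbon-oxygen distance still closer to bonding.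

Now the calculation, beginning with geometry. The ethyl carbon starts from C6-C9 at 1.54 Å at the reactant end of the path. At the saddle point the optimised structure has C6-C9 at 2.12 Å at the transition state. The forecast of 2.10 Å for C6-C9 is 0.02 Å shorter than the calculated value and counts as a hit. The oxygen is on its way to C6, and the same structure has C6-O7 at 2.24 Å. On this distance, the forecast of 1.95 Å for C6-O7 is 0.29 Å shorter than the calculated value. The two remaining sides of the ring are C1-C9 at 2.10 Å and C1-O7 at 2.47 Å.

How far has each bond come? A convention is needed: by bond order is meant the Wiberg bond order in the IAO basis, by charge the IAO charge, at B3LYP-D3(BJ)/def2-SVP. For the two breaking bonds, C1-O7 has made 97% of its change in bond order at the transition state, and C6-C9 has made 61% of its change in bond order. For the two forming bonds, C1-C9 has made 36% of its change in bond order, and C6-O7 has made 19% of its change in bond order. The C6-O7 bond is thus less far along than the forecaster's guess of about midway. The departing oxygen carries a charge of -0.26 e on O7 at the reactant end of the path and a charge of -0.55 e on O7 at the transition state. On average the four forming and breaking bonds stand at 53% of their change in bond order. As to the place of the saddle point on the path, the blind forecast that the transition state would be central holds: this is a central transition state.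

The energy comes next, and its convention is stated once: unless something else is named, an energy here is an electronic energy at ωB97M-V/def2-TZVP on geometries from B3LYP-D3(BJ)/def2-SVP in the gas phase, and a barrier is counted from the minimum at the reactant end of the path. The two ends of the path are separated by a reaction energy of 3.7 kcal/mol in electronic energy between the minima at the two ends of the path at ωB97M-V/def2-TZVP//B3LYP-D3(BJ)/def2-SVP in the gas phase. The climb to the four-membered array comes out as a barrier of 86.0 kcal/mol in electronic energy above the minimum at the reactant end of the path at ωB97M-V/def2-TZVP//B3LYP-D3(BJ)/def2-SVP in the gas phase. For the height, the blind forecast of 45.0 kcal/mol for the barrier in electronic energy above the minimum at the reactant end of the path at ωB97M-V/def2-TZVP//B3LYP-D3(BJ)/def2-SVP in the gas phase lies 41.0 kcal/mol under the calculated value.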